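`C=[C:4]=[CH2:1].N#C[N:7]=[N+:6]=[CH-:2]`

The bonds that change here lie in a ring of five atoms: C1, C4, C2, N6 and N7. It helps to see where each of them comes from. The allene `C=[C:4]=[CH2:1]` brings C1 and C4, a methylene end and the central carbon next to it. The second methylene group on C4 is left alone and ends up as the double bond hanging off the ring. The other partner, `N#C[N:7]=[N+:6]=[CH-:2]`, brings the chain C2, N6, N7. As drawn, C2 carries the formal negative charge, N6 the positive one, and N7 holds the cyano group.

The product is `C=[C:4]1[CH:2]=[N:6][N:7](C#N)[CH2:1]1`. Reading it against the starting materials, C4-C2 forms and C1-N7 forms, which closes the ring. C1-C4 drops to a single bond, and so does N6-N7. The cyano group stays on N7 throughout.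

That leaves the questions a chemist wants settled. Where on the way from reactants to product does the transition state lie? How high is it? Does the ring close in one go, or is there a stop along the way? How far has each new bond come at a given point?

Two conventions are needed. For the bonds, bond orders are Wiberg bond orders in the IAO basis. For the energies, what follows is electronic energy at B3LYP-D3(BJ)/def2-SVP in the gas phase wherever nothing else is named, with each barrier counted from the complex of the two partners.

On the shape of the route, the path runs in one stage. As for the top of the hill, the transition state comes at 19% of the stretch of the path in which the bonds change, and judged by how far the bond changes have come, the transition state is early. The climb to it comes out as a 9.4 kcal/mol barrier in electronic energy above the complex of the two partners at B3LYP-D3(BJ)/def2-SVP in the gas phase. A second look at the same geometries yields a 12.7 kcal/mol barrier in electronic energy above the complex of the two partners at ωB97M-V/def2-TZVP//B3LYP-D3(BJ)/def2-SVP in the gas phase.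

Now walk the route itself, keeping an eye on the two gaps that have to close, one between carbon and carbon, the other between carbon and nitrogen. Just past the top, 25% into the stretch of the path in which the bonds change, the electronic energy at B3LYP-D3(BJ)/def2-SVP in the gas phase stands at 9.0 kcal/mol above the complex of the two partners; C4-C2 is 2.19 Å long (bond order 0.31), C1-N7 is 2.57 Å long (0.20).

How does each new bond pace itself over the route? For the carbon-carbon contact, C4-C2 reaches half of its change at 36% of the stretch of the path in which the bonds change. For the carbon-nitrogen contact, C1-N7 reaches half of its change at 50% of that stretch.

What remains is the product end. The things to look at there are the same two distances, their bond orders, and where the energy has got to once the ring is all but shut. In the calculation, 99% into the stretch of the path in which the bonds change, the electronic energy at B3LYP-D3(BJ)/def2-SVP in the gas phase stands at 56.9 kcal/mol below the complex of the two partners; C4-C2 is 1.46 Å long (bond order 1.08), C1-N7 is 1.71 Å long (0.86).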